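The question is how high the barrier of the step `O=[N+]([O-])/[CH:9]=[CH:8]/[CH:4]=[CH2:7].O=C1OCC[C:2]1=[CH2:5]>>O=C1OCC[C@:2]12[C@H:9]([N+](=O)[O-])[CH:8]=[CH:4][CH2:7][CH2:5]2` is, and how that number depends on what is counted. C9 carries the nitro group and is double-bonded to C8, while C4 is double-bonded to the methylene end C7. In the other molecule, C2 stands next to the carbonyl carbon in a ring of five atoms and is double-bonded to the methylene carbon C5. C7-C5 forms and C9-C2 forms, closing a new ring of six atoms with C2 as its spiro centre. C5-C2, C7-C4 and C8-C9 each drop to a single bond, and C4-C8 rises to a double bond. As drawn, from left to right, this step is a Diels-Alder reaction. The transition state is endo.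

The forecaster reasoned that the nitro group and the carbonyl group left both partners poor in electrons. It reasoned that the frontier-orbital stabilization would be weak and the barrier higher than for a well-matched pair. The forecaster expected a strong release of energy from two pi bonds turning into two sigma bonds. The new quaternary centre beside the nitro-bearing carbon and the lost conjugation at the carbonyl group should give some of that back.

What follows is electronic energy at ωB97M-V/def2-TZVP on geometries from B3LYP-D3(BJ)/def2-SVP in the gas phase, with each barrier counted from the separated molecules, wherever nothing else is named. The saddle point stands at a barrier of 17.0 kcal/mol in electronic energy above the separated molecules at ωB97M-V/def2-TZVP//B3LYP-D3(BJ)/def2-SVP in the gas phase. On the height of this barrier, the blind forecast of 25.0 kcal/mol for the barrier in electronic energy above the separated molecules at ωB97M-V/def2-TZVP//B3LYP-D3(BJ)/def2-SVP in the gas phase lies 8.0 kcal/mol over the calculated value.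

The next kind of energy brings a barrier of 18.9 kcal/mol in electronic energy with zero-point energy above the separated molecules at ωB97M-V/def2-TZVP//B3LYP-D3(BJ)/def2-SVP in the gas phase. After it stands a barrier of 18.1 kcal/mol in enthalpy above the separated molecules at ωB97M-V/def2-TZVP//B3LYP-D3(BJ)/def2-SVP in the gas phase. The free energy of activation is the difference in Gibbs free energy between the saddle point and the starting state, the quantity that enters the rate of a step. For this step the calculation arrives at a barrier of 32.8 kcal/mol in free energy (harmonic, 1 atm) above the separated molecules at ωB97M-V/def2-TZVP//B3LYP-D3(BJ)/def2-SVP in the gas phase. A different treatment of the low modes gives a barrier of 33.3 kcal/mol in free energy (low modes after Grimme, 1 atm) above the separated molecules at ωB97M-V/def2-TZVP//B3LYP-D3(BJ)/def2-SVP in the gas phase. The change of standard state yields a barrier of 30.9 kcal/mol in free energy (harmonic, 1 M) above the separated molecules at ωB97M-V/def2-TZVP//B3LYP-D3(BJ)/def2-SVP in the gas phase. With both changes the step has a barrier of 31.4 kcal/mol in free energy (low modes after Grimme, 1 M) above the separated molecules at ωB97M-V/def2-TZVP//B3LYP-D3(BJ)/def2-SVP in the gas phase.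

The other zero is the complex that the partners form, which gives a barrier of 23.6 kcal/mol in electronic energy above the complex of the two partners at ωB97M-V/def2-TZVP//B3LYP-D3(BJ)/def2-SVP in the gas phase. The same zero gives a barrier of 28.2 kcal/mol in free energy (harmonic, 1 M) above the complex of the two partners at ωB97M-V/def2-TZVP//B3LYP-D3(BJ)/def2-SVP in the gas phase. How far apart do the two zeros lie? Counted from the complex of the two partners the barrier in electronic energy at B3LYP-D3(BJ)/def2-SVP in the gas phase is 8.9 kcal/mol higher than counted from the separated molecules. One caution: in a basis of this size each partner borrows the other's basis functions once the two are close, which lowers the complex and the transition state by a few kcal/mol against the separated molecules (basis-set superposition).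

What remains is where the step leads. The path has a reaction energy of -37.7 kcal/mol in electronic energy between the minima at the two ends of the path at ωB97M-V/def2-TZVP//B3LYP-D3(BJ)/def2-SVP in the gas phase. The geometry method finds a reaction energy of -34.5 kcal/mol in electronic energy between the minima at the two ends of the path at B3LYP-D3(BJ)/def2-SVP in the gas phase. The two sides show a reaction energy of -45.6 kcal/mol in electronic energy between the separate, relaxed molecules of the two sides at ωB97M-V/def2-TZVP//B3LYP-D3(BJ)/def2-SVP in the gas phase. The blind forecast of -31.0 kcal/mol for the reaction energy in electronic energy between the separate, relaxed molecules of the two sides at ωB97M-V/def2-TZVP//B3LYP-D3(BJ)/def2-SVP in the gas phase lies 14.6 kcal/mol over the calculated value.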